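Start with the groups on the reacting atoms, and read them off the drawing: `C[C:7](=[CH2:5])[CH-:6][N+:8]#[C:3]c1cccc(F)c1>>C[C:7]1=[CH:6][N:8]=[C:3](c2cccc(F)c2)[CH2:5]1`. As drawn, from left to right, this step is a 1,5-electrocyclisation of a C-vinyl nitrile ylide. What sits at the two ends of the chain? C3 carries a meta-fluorophenyl group and is triply bonded to N8, while C5 is a terminal methylene group, doubly bonded to C7. And between those ends? C7 bears a methyl group, C6 bears one hydrogen and the negative formal charge, and N8 bears the positive formal charge. Which bonds have to change when the two ends meet? C3-C5 forms, and this new bond closes a five-membered ring of C3, C5, C7, C6 and N8. C6-C7 rises to a double bond and C7-C5 drops to a single bond. C3-N8 is a triple bond on the left of the arrow and a double bond on the right. What is new in the product, `C[C:7]1=[CH:6][N:8]=[C:3](c2cccc(F)c2)[CH2:5]1`? It carries no formal charges, and C5 is now a ring methylene group between C3 and C7. Counted from the reactant at its lowest located minimum: electronic energies, gas phase, geometries from B3LYP-D3(BJ)/def2-SVP throughout. This step's barrier is 12.8 kcal/mol at B3LYP-D3(BJ)/def2-SVP and 10.8 kcal/mol at ωB97M-V/def2-TZVP: it moves by -2.0 kcal/mol. Its class, 73 steps computed alike, has a median of -2.7 kcal/mol for that change, with eight of ten from -3.4 kcal/mol to -2.1 kcal/mol: this step lies over the upper end of that span. The rule to carry over to a next step of this class computed alike: barrier at B3LYP-D3(BJ)/def2-SVP plus the class's median gives the barrier at ωB97M-V/def2-TZVP, within 0.7 kcal/mol for eight of ten or more of the steps counted. This step's own barriers, 12.8 kcal/mol at B3LYP-D3(BJ)/def2-SVP and 10.8 kcal/mol at ωB97M-V/def2-TZVP, differ by 2.0 kcal/mol; with the median added the sum reads 10.1 kcal/mol and misses by 0.7 kcal/mol: within the allowance; the allowance is the greater distance from the median to an end of the span, so a step past the end nearer the median may still lie within it. The 73 steps counted do not include this step.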